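`Br[c:6]1o[cH:4][cH:7][cH:5]1.CCC(=O)/[CH:3]=[CH:8]\C`

Six atoms form the ring in which the bonds change: C3, C6, C5, C7, C4 and C8. What, strictly, can the structures tell us about them? The step as drawn is `Br[c:6]1o[cH:4][cH:7][cH:5]1.CCC(=O)/[CH:3]=[CH:8]\C>>CCC(=O)[C@H:3]1[C@:6]2(Br)O[C@@H:4]([CH:7]=[CH:5]2)[C@H:8]1C`. The step drawn here, read from left to right, is a Diels-Alder reaction. Partner A is `Br[c:6]1[cH:5][cH:7][cH:4]o1`, which bears C4, C5, C6 and C7, and partner B is `C/[CH:8]=[CH:3]\C(=O)CC`, which bears C3 and C8.

Read off the drawing, C6 carries the bromine atom and C4 a hydrogen, and both are joined to the ring oxygen of partner A. C3 carries the propanoyl group and C8 the methyl group. Two bonds form, C6-C3 and C4-C8, and the oxygen ends up bridging C6 and C4. C3-C8 drops to a single bond, C6-C5 and C7-C4 each drop to a single bond, and C5-C7 rises to a double bond. Do the two new bonds come on equally? Does anything lie between the two ends of the step? Which pair of frontier orbitals stands closer?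

Start with the geometry. The transition state is endo, with propanoyl as the reference group, and has the propanoyl carbonyl s-cis to the reacting C3-C8 double bond. The optimised structure has C6-C3 at 2.40 Å and C4-C8 at 1.92 Å at the transition state. Progress needs a scale of its own. For that, by bond order is meant the Wiberg bond order in the IAO basis, by charge the IAO charge, at B3LYP-D3(BJ)/def2-SVP. The saddle point carries C6-C3 with a bond order of 0.28 at the transition state and C4-C8 with a bond order of 0.54. How far has each new bond come? C6-C3 has covered 30% of the way to its product bond order, and C4-C8 has covered 58% of the way to its product bond order. And around the rest of the ring? There the saddle point carries C5-C7 with a bond order of 1.55 and C3-C8 with a bond order of 1.33.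

Is this one event or two? The path has a single stage, and along the path C6-C3 lags behind C4-C8. What moves at the saddle point? The calculation shows a single imaginary frequency of 488i cm-1. Of the stretching of the two forming bonds in the imaginary mode, C4-C8 makes up 75%. Where does this point lie between the two ends? On average the two forming bonds stand at 44% of their change in bond order at the transition state, and the transition state is central.

Now the orbitals. The gap from the HOMO of partner A to the LUMO of partner B at B3LYP-D3(BJ)/def2-SVP, 4.8 eV, is smaller than the gap from the HOMO of partner B to the LUMO of partner A at B3LYP-D3(BJ)/def2-SVP, 6.5 eV.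

Only now comes the height, and a sceptic will ask how much of it rests on the method. Energies are given in electronic energy at M06-2X/def2-TZVP//B3LYP-D3(BJ)/def2-SVP in the gas phase and a barrier is counted from the separated molecules, unless something else is named. In the calculation, with the saddle point and the minima on both sides kept as optimised at B3LYP-D3(BJ)/def2-SVP, the barrier in electronic energy above the separated molecules in the gas phase comes to 14.0 kcal/mol at B3LYP-D3(BJ)/def2-SVP, 15.3 kcal/mol at M06-2X/6-31G(d), 11.0 kcal/mol at PBE0-D3(BJ)/def2-SVP, 20.4 kcal/mol at ωB97X-D/def2-TZVP and 18.6 kcal/mol at M06-2X/def2-TZVP. What of a surrounding medium? As computed, at B3LYP-D3(BJ)/def2-SVP, in electronic energy, the SMD (solvation model based on density) continuum model of acetonitrile in place of the gas phase moves the barrier, counted from the separated molecules, by 0.7 kcal/mol: the two values count as about the same.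

Where does the step end? The path closes with a -11.7 kcal/mol reaction energy at M06-2X/def2-TZVP//B3LYP-D3(BJ)/def2-SVP in the gas phase, in electronic energy, between the separate, relaxed molecules of the two sides.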